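`[H]/N=[CH:3]\[N:8](N)[C:9](N)=[CH2:2]`

Notes to self on the shift of the imidoyl carbon from nitrogen to carbon. The ring to keep in view has four atoms: C3, N8, C9 and C2. All the bonds that change run around it. The reactant is `[H]/N=[CH:3]\[N:8](N)[C:9](N)=[CH2:2]` and the product is `[H]/N=[CH:3]\[CH2:2]/[C:9](N)=[N:8]/N`.

Reading the reactant as drawn: N8 carries three things, namely an amino group, the imine carbon C3, and C9. C9 itself holds an amino group and a double bond to the terminal methylene C2. In the product C3 has left N8 and is attached to C2, which is now a methylene link between C3 and C9. So C3-C2 forms and N8-C3 breaks. Around the other side of the ring, N8-C9 rises to a double bond, and C9-C2 drops to a single bond. The imine on C3 and the amino groups on N8 and C9 are drawn the same on both sides.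

Questions to carry along the path. Where in the stretch of bond change does the transition state lie? How high is it? How do C3-C2 and N8-C3 stand at that point? Does the path pass through one stage or through several?

Two conventions to fix for everything below. For energies: unless something else is named, an energy here is an electronic energy at B3LYP-D3(BJ)/def2-SVP in the gas phase, and a barrier is counted from the minimum at the reactant end of the path. For bonding: the bond orders are of Wiberg's kind, in the IAO basis.

As for the overall form of the profile, the path has a single stage.

Now walk it from the reactant end. The thing to look at is the gap between C3 and C2 across the ring, next to the bond that still ties C3 to N8. In the calculation, at 25% of the stretch of the path in which the bonds change the electronic energy at B3LYP-D3(BJ)/def2-SVP in the gas phase is 22.3 kcal/mol above the minimum at the reactant end of the path, with C3-C2 at 2.44 Å (bond order 0.07), N8-C3 at 1.44 Å (0.98).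

Next stop is the top of the profile. Look again at the same pair of distances and their bond orders, with C3 now held between its old partner N8 and its new partner C2. The computed path shows that at 53% of that stretch the energy is 47.8 kcal/mol, with C3-C2 at 1.90 Å (bond order 0.59), N8-C3 at 1.59 Å (0.72).

Which of the two bonds has come further there? According to the bond orders, at the transition state, C3-C2 is further along than N8-C3. On the position of the saddle point, judged by how far the bond changes have come, the transition state is central.

How evenly are the two changes spread over the stretch? On the forming side, C3-C2 reaches half of its change at 50% of the stretch of the path in which the bonds change. On the breaking side, N8-C3 reaches half of its change at 60% of that stretch.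

Last, the height, which is the number to remember for a four-membered ring of this kind of atoms. The path's own level yields a 47.8 kcal/mol barrier in electronic energy above the minimum at the reactant end of the path at B3LYP-D3(BJ)/def2-SVP in the gas phase. The single-point refinement on the same geometries comes out as a 46.3 kcal/mol barrier in electronic energy above the minimum at the reactant end of the path at ωB97M-V/def2-TZVP//B3LYP-D3(BJ)/def2-SVP in the gas phase.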